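`[O:9]=[CH2:2].C[CH:8](N)[CH:6](N)O`

Student: When this amino alcohol hands two hydrogens to formaldehyde, which bonds go, and in what sequence?

Start with the ring of atoms in which the bonds change. Go round it: C2, O9, H8, C8, C6, H6, and back to C2. That is a ring of six atoms at the transition state, built from the carbonyl group of `[O:9]=[CH2:2]` and a stretch of `C[CH:8](N)[CH:6](N)O`. C6 carries an amino group, a hydroxyl group and H6. Its neighbour C8 carries a methyl group, an amino group and H8.

Now read the products, `[CH3:2][OH:9]` and `C/[C:8](N)=[C:6](/N)O`. H6 ends up on the carbonyl carbon: C2-H6 forms and H6-C6 breaks. H8 ends up on the oxygen: O9-H8 forms and H8-C8 breaks. What is left behind adjusts: C6-C8 rises to a double bond, and C2-O9 drops to a single bond. Two bonds form and two break, all within one ring.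

The drawing leaves several things open. Do the two hydrogens travel at once, or one and then the other? Where on the path does the transition state lie? How high is the climb?

Two conventions are needed for what comes next. For the energies, energies are given in electronic energy at B3LYP-D3(BJ)/def2-SVP in the gas phase, unless something else is named, and a barrier is counted from the complex of the two partners. For the bonds, bond orders are Wiberg bond orders in the IAO basis.

Look at the reactant end of the path, and there at the distance of each hydrogen from the atom that will receive it, beside the hold of its own carbon on it. In the calculation, 2% into the stretch of the path in which the bonds change, the electronic energy at B3LYP-D3(BJ)/def2-SVP in the gas phase stands at 16.5 kcal/mol above the complex of the two partners; C2-H6 is 1.86 Å long (bond order 0.07), O9-H8 is 1.90 Å long (0.04), H6-C6 is 1.12 Å long (0.86), H8-C8 is 1.09 Å long (0.90).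

The next thing to ask is where the top of the path lies. The computed path places it like this: the transition state lies at 60% of the stretch of the path in which the bonds change. The height of that top is a 37.0 kcal/mol barrier in electronic energy above the complex of the two partners at B3LYP-D3(BJ)/def2-SVP in the gas phase. On the same geometries, the second method gives a 46.8 kcal/mol barrier in electronic energy above the complex of the two partners at ωB97M-V/def2-TZVP//B3LYP-D3(BJ)/def2-SVP in the gas phase.

Now move beyond the top, toward the products, and compare the two hydrogens once more. For each of them, ask which of its two partners holds it now, the carbon it came from or the atom of formaldehyde it is heading for. On this side of the path, 75% into the stretch of the path in which the bonds change, the electronic energy at B3LYP-D3(BJ)/def2-SVP in the gas phase stands at 30.0 kcal/mol above the complex of the two partners; C2-H6 is 1.12 Å long (bond order 0.87), O9-H8 is 1.19 Å long (0.53), H6-C6 is 1.85 Å long (0.08), H8-C8 is 1.43 Å long (0.35).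

That leaves your question of sequence. Each hydrogen has an old bond and a new one, so set the transfer of H6 to carbon against the transfer of H8 to oxygen. For the two new bonds, along the path O9-H8 lags behind C2-H6. For the two old bonds, along the path H8-C8 lags behind H6-C6.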